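`O=[C:7]=[CH:4]F.C1C[CH:8]=[CH:5]1`

Which bonds have to be made and broken between C4, C7, C5 and C8? Look at the step as drawn: `O=[C:7]=[CH:4]F.C1C[CH:8]=[CH:5]1>>O=[C:7]1[C@@H:4](F)[C@H:8]2CC[C@@H:5]12`. The step drawn here, read from left to right, is a [2+2] cycloaddition of a ketene with an alkene to a cyclobutanone. What do you have on the left? Fluoroketene, where C7 carries the oxygen and a double bond to C4, and cyclobutene, a four-membered ring with its double bond between C5 and C8. What is new on the right? C4-C8 forms and C7-C5 forms. And what is gone? One double bond on each partner: C4-C7 drops to a single bond, and C5-C8 drops to a single bond. The product has two four-membered rings sharing C5-C8, and the ring of C7, C4, C8 and C5 is the cyclobutanone ring. What do you find on these atoms? C7 keeps its oxygen as a ketone carbon, C4 carries fluorine and one hydrogen, and C5 and C8 each carry one hydrogen and a methylene group.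

Reaction energies are differences between the separate, relaxed molecules of the two sides; all energies are electronic energies in the gas phase; one set of geometries, optimised at B3LYP-D3(BJ)/def2-SVP, serves both levels. At B3LYP/def2-SVP this step's reaction energy is -41.1 kcal/mol; at B3LYP-D3(BJ)/def2-SVP it is -46.3 kcal/mol: the reaction energy shifts by -5.2 kcal/mol. Within the class, over 85 counted steps, the shift has its median at -6.2 kcal/mol; -7.5 kcal/mol to -5.0 kcal/mol holds eight of ten; this step is among those counted and lies inside that span. For a further step of this class, the class's rule gives that step's reaction energy at B3LYP-D3(BJ)/def2-SVP as the one at B3LYP/def2-SVP less 6.2 kcal/mol, give or take 1.3 kcal/mol, as far as that span reaches from the median; such a margin covers the move from one level to the other and says nothing of the error left at the second. For this step the rule yields -41.1 kcal/mol less 6.2 kcal/mol, that is -47.3 kcal/mol; the calculation at B3LYP-D3(BJ)/def2-SVP has -46.3 kcal/mol, 1.0 kcal/mol away, inside the margin.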